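`COC(OC)[C@H:3](C(C)C)[C:9](=O)[N:7]=[N+:2]=[N-:4]`

Start with C3 in `COC(OC)[C@H:3](C(C)C)[C:9](=O)[N:7]=[N+:2]=[N-:4]`. It carries one hydrogen, an isopropyl group, a dimethoxymethyl group and the carbonyl carbon C9. The dimethoxymethyl group is one carbon bearing a hydrogen and two methoxy groups, and that carbon is bonded straight to C3, so neither of its oxygens is attached to a reacting atom. The isopropyl group is also attached through its own single carbon. C9 has three neighbours: C3, the carbonyl oxygen and N7. N7 is the inner end of the azide chain, which runs N7, N2, N4, with double bonds drawn along it, the plus charge on N2 and the minus charge on N4. There is no ring anywhere in the molecule. Plain version without labels, for quick reference: `COC(OC)[C@@H](C(=O)N=[N+]=[N-])C(C)C`.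

The whole step as drawn: `COC(OC)[C@H:3](C(C)C)[C:9](=O)[N:7]=[N+:2]=[N-:4]>>COC(OC)[C@H:3](C(C)C)[N:7]=[C:9]=O.[N:2]#[N:4]`. One molecule goes in and two come out. C3-C9 breaks, N7-N2 breaks, and C3-N7 forms in the same step, so C3 trades its carbon neighbour for a nitrogen one. C9-N7 rises to a double bond. N2 and N4 leave as dinitrogen, `[N:2]#[N:4]`, and N2-N4 ends up as its triple bond. The other product is the isocyanate `COC(OC)[C@@H:3]([N:7]=[C:9]=O)C(C)C`. In it, C3 still holds its hydrogen, the isopropyl group and the dimethoxymethyl group, all three as they were in the azide, and N7 now sits on C3. C9 keeps the carbonyl oxygen and is the central carbon of the isocyanate group. Worth noting for later: the two drawn structures carry the same configuration at C3, with N7 in the place that C9 held.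

This reaction's class has a card, which rests on 34 reactions of our own computing; each is, as drawn, a Curtius rearrangement, and has a path that joins its two ends; all of them start from an acyl azide in which a secondary carbon shifts (Curtius); the card was counted without this reaction, of which the same holds. The level is ωB97M-V/def2-TZVP//B3LYP-D3(BJ)/def2-SVP in the gas phase, the energies are electronic, and a barrier counts from the minimum at the reactant end of the path. From 25.7 kcal/mol to 29.6 kcal/mol run the middle eight tenths of the card's barriers; their median, 26.5 kcal/mol, is what the card estimates for this reaction. The card's test on itself: each member is left out in turn and given the median of the others; the mean absolute error is 1.1 kcal/mol, and 79% of the estimates lie within two kcal/mol. For this reaction the calculation gives a barrier of 25.4 kcal/mol. This barrier lies under the lower end of the span in which eight of ten of the card's barriers lie. The estimate missed by 1.1 kcal/mol, too high; that is about as large as the card's mean error of 1.1 kcal/mol. At the saddle point, C3-N7: between 2.19 Å and 2.26 Å in eight of ten of the card's reactions, 2.20 Å in their median, which is the estimate, 2.18 Å in the calculation, 0.02 Å apart; C3-C9: between 1.60 Å and 1.64 Å in eight of ten of the card's reactions, 1.60 Å in their median, which is the estimate, 1.59 Å in the calculation, 0.01 Å apart; N7-N2: between 1.75 Å and 1.81 Å in eight of ten of the card's reactions, 1.79 Å in their median, which is the estimate, 1.80 Å in the calculation, 0.01 Å apart. Judged by how far the bond changes have come, the transition state is early.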